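`C/[CH:8]=[NH+:5]/[CH2-:1].O[CH3:6]`

What has to change? C6-C1 forms. C8-H6 forms. C6-H6 breaks. Those are the bonds I track.

I look at the two molecules. One is `C/[CH:8]=[NH+:5]/[CH2-:1]`. Its C1 is a methylene end drawn with a negative charge. N5 carries the positive charge and is drawn with a double bond to C8. C8 holds a methyl group. The other molecule is `O[CH3:6]`. Its C6 bears the hydroxyl group and H6.

Now I join them. C6 hands H6 over to C8 and takes C1 in the same step. C8-N5 drops to a single bond. Both formal charges are gone in `C[CH2:8][NH:5][CH2:1][CH2:6]O`, an open chain. I count the reacting atoms at the saddle point: C1, N5, C8, H6, C6. That is a ring of five atoms.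

The geometries come next. The saddle point and the minima on both sides were optimised at B3LYP-D3(BJ)/def2-SVP. Every other level is a single point on those geometries.

My questions are these. How high is the barrier at the geometry's own level? What does the dispersion term do to it? What does going to M06-2X/def2-TZVP do to it?

I fix the convention before anything else: energies are given in electronic energy at B3LYP-D3(BJ)/def2-SVP in the gas phase, unless something else is named, and a barrier is counted from the separated molecules.

Shifts come ahead of the barriers. I start with the dispersion term: at B3LYP-D3(BJ)/def2-SVP, in electronic energy, the D3(BJ) dispersion term lowers the barrier, counted from the separated molecules, by 5.0 kcal/mol.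

Then I turn to the other level: set against B3LYP-D3(BJ)/def2-SVP, M06-2X/def2-TZVP//B3LYP-D3(BJ)/def2-SVP raises the barrier, counted from the separated molecules, by 3.8 kcal/mol, both in electronic energy in the gas phase.

Now the barriers themselves, as the calculation has them: with the saddle point and the minima on both sides kept as optimised at B3LYP-D3(BJ)/def2-SVP, the barrier in electronic energy above the separated molecules in the gas phase comes to 28.3 kcal/mol at B3LYP-D3(BJ)/def2-SVP, 33.3 kcal/mol at B3LYP/def2-SVP and 32.1 kcal/mol at M06-2X/def2-TZVP.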